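Which bonds have to be made and broken in `C[C:7](=[O:5])[N-:2][N+:8]#[C:6]c1cc(F)cc(F)c1>>C[c:7]1[o:5][c:6](-c2cc(F)cc(F)c2)[n:8][n:2]1`? The step drawn here, read from left to right, is a ring closure of an N-acyl nitrile imine to a 1,3,4-oxadiazole. You have one bond to make, C6-O5, and the drawing has none to break. What do you start from? An open chain of five atoms: O5 is double-bonded to C7, C7 is single-bonded to N2, N2 is single-bonded to N8, and N8 is triple-bonded to C6. Where are the charges? N2 carries the formal minus and N8 the formal plus. What else sits on C7 and C6? C7 bears a methyl group, and C6 bears a phenyl ring with a fluorine on each of its two meta positions. And the product? It is a neutral oxadiazole, a five-membered ring in which O5 links C6 and C7. As you read across the arrow, C7-O5 drops to a single bond and N2-C7 rises to a double bond. C6-N8, a triple bond in the reactant, is a double bond in the product. Nothing was optimised in a solvent model: the gas-phase geometries are kept, and the energy in such a model is computed on them as they are; the zero of every barrier is the reactant at its lowest located minimum; every barrier here is an electronic energy at B3LYP-D3(BJ)/def2-SVP. In the gas phase this step's barrier is 5.9 kcal/mol; in a conductor-like polarizable continuum model of toluene it is 6.6 kcal/mol: the change of medium shifts the barrier by +0.7 kcal/mol. With 134 steps of this class counted, the median of the shifts is +0.8 kcal/mol, and +0.3 kcal/mol to +1.0 kcal/mol is the span of eight in ten; this step belongs to those counted and lies within that span. As for a further step of this class, add 0.8 kcal/mol to its barrier in the gas phase to estimate the one in the conductor-like model of toluene; the margin that goes with the estimate is 0.5 kcal/mol (so far does the span reach from its median); the margin tells how well the one medium's barrier can stand in for the other's, nothing on the continuum model's accuracy; with 0.5 kcal/mol of margin on 0.8 kcal/mol, eight cases of ten share the sign of the shift, while its size runs from +0.3 kcal/mol to +1.0 kcal/mol. Carried out on this step, the rule gives 5.9 kcal/mol plus 0.8 kcal/mol, that is 6.7 kcal/mol, and the calculation in the conductor-like model of toluene has 6.6 kcal/mol, and that leaves 0.1 kcal/mol, inside the margin; with nothing added the gap would be 0.7 kcal/mol.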